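I start with what is drawn. The reactant is `[H]/N=[CH:4]/[NH:3][C:1](=O)[OH:5]`. N3 sits in the middle. On one side it carries C4, a carbon with one hydrogen and a double bond to an imine nitrogen. On the other side it carries C1, which has a carbonyl oxygen and the hydroxyl oxygen O5. The products are `[H]/N=[CH:4]/[OH:5]` and `O=[C:1]=[NH:3]`. I read off the changes. C4-O5 forms. N3-C4 breaks. C1-O5 breaks. The hydroxyl group moves over with its hydrogen still on O5. The reacting atoms C1, O5, C4 and N3 form a ring of four atoms at the transition state.

What would one expect from the structures alone? The forecaster reasoned that a four-centre exchange in so small a ring should cost a tall climb, and it thought the cyclic arrangement would set the height. The forecaster pictured O5 swinging toward C4 while the lone pair on N3 would push C1-O5 apart. It reasoned that N3-C4 should hang on longest, since the amidine would want to keep its conjugation. The forecaster concluded that C1-O5 would change before N3-C4, so that a second phase should come behind the saddle. The forecaster judged that the saddle should lie near the middle of the oxygen transfer.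

Now I walk the path. I need conventions before any value: unless something else is named, an energy here is an electronic energy at B3LYP-D3(BJ)/def2-SVP in the gas phase, and a barrier is counted from the minimum at the reactant end of the path. Also, by bond order is meant the Wiberg bond order in the IAO basis.

I stop at a point near the reactant end and look at the gap between C4 and O5 and at the two bonds that must go. There, 25% into the stretch of the path in which the bonds change, the electronic energy at B3LYP-D3(BJ)/def2-SVP in the gas phase stands at 34.7 kcal/mol above the minimum at the reactant end of the path; C4-O5 is 2.13 Å long (bond order 0.08), N3-C4 is 1.47 Å long (0.95), C1-O5 is 1.40 Å long (0.92).

Next I want the top. Where does it lie? In the calculation, the transition state comes at 58% of the stretch of the path in which the bonds change. On the placement of the saddle, the blind forecast that the transition state would be central holds: judged by how far the bond changes have come, the transition state is central.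

How high is it? The path's own summit amounts to a barrier of 76.4 kcal/mol in electronic energy above the minimum at the reactant end of the path at B3LYP-D3(BJ)/def2-SVP in the gas phase. A single-point check on the same geometry yields a barrier of 75.2 kcal/mol in electronic energy above the minimum at the reactant end of the path at ωB97M-V/def2-TZVP//B3LYP-D3(BJ)/def2-SVP in the gas phase. The blind forecast of 43.0 kcal/mol for the barrier in electronic energy above the minimum at the reactant end of the path at B3LYP-D3(BJ)/def2-SVP in the gas phase was 33.4 kcal/mol too low.

Now the sequence of the bonds. I take the midpoint of each change. For the new bond, C4-O5 is half changed at 56% of the stretch of the path in which the bonds change. For the link between the two fragments, N3-C4 is half changed at 56% of that stretch. For the old bond to the hydroxyl oxygen, C1-O5 is half changed at 60% of that stretch. Concerning the sequence, the blind forecast that C1-O5 would change before N3-C4 along the path stays open: the calculation does not settle it.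

Is there a separate second phase? As to the shape of the path, the forecast that the path would run in two stages does not hold: the path runs in one stage.

I finish on the product side. The things to look at are the new bond to O5 and the two gaps that separate the fragments. At that stop, 74% into the stretch of the path in which the bonds change, the electronic energy at B3LYP-D3(BJ)/def2-SVP in the gas phase stands at 63.5 kcal/mol above the minimum at the reactant end of the path; C4-O5 is 1.45 Å long (bond order 0.87), N3-C4 is 2.02 Å long (0.20), C1-O5 is 1.84 Å long (0.30).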